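On seeing `[H]/N=[C:7]([C:3](C)=N)/[CH:6]=[CH:2]/C>>[H]/N=[C:3](/C)[CH:2](C)[CH:6]=[C:7]=N`, the forecaster thought of a carbon group walking along a three-carbon frame. Start with what the drawing itself gives. C3 carries a methyl and an imine nitrogen, and in the reactant it sits on C7, which carries an imine nitrogen of its own. C6 and C2 are the two alkene carbons, and C2 bears a methyl. C3-C2 forms and C7-C3 breaks. C7-C6 rises to a double bond and C6-C2 drops to a single bond. In the product, C7 has double bonds to both C6 and nitrogen, while C3 keeps its imine and now sits on C2.

The forecaster reasoned that trading a conjugated frame for a cumulated one should cost energy. The forecaster reasoned that a shift of this kind had no symmetry-allowed concerted route (a mistake, as a suprafacial shift with inversion at the moving carbon is allowed, though geometrically hard) and that its barrier should be high. It reasoned that the carbon-nitrogen pi system at C3 would give some help to the moving group. It thought the methyls on C2 and C3 would add a little further help. The forecaster judged the barrier by weighing that help against the supposed lack of an allowed route and the cost in energy. The forecaster pictured C3 over the middle of the frame with both partial bonds long. It judged that a bridging group would keep the two distances close to one another. The transition state was expected to be central.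

Now to the numbers, and first the ground rules: what follows is electronic energy at M06-2X/def2-TZVP on geometries from B3LYP-D3(BJ)/def2-SVP in the gas phase wherever nothing else is named, with each barrier counted from the minimum at the reactant end of the path. In the calculation, moving C3 across the frame needs a barrier of 85.8 kcal/mol in electronic energy above the minimum at the reactant end of the path at M06-2X/def2-TZVP//B3LYP-D3(BJ)/def2-SVP in the gas phase. The blind forecast of 41.0 kcal/mol for the barrier in electronic energy above the minimum at the reactant end of the path at M06-2X/def2-TZVP//B3LYP-D3(BJ)/def2-SVP in the gas phase lies 44.8 kcal/mol under the calculated value. Comparing the two ends of the step, there is a reaction energy in electronic energy between the minima at the two ends of the path at M06-2X/def2-TZVP//B3LYP-D3(BJ)/def2-SVP in the gas phase that comes to 8.3 kcal/mol. As for the route, the path has a single stage.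

The geometry comes next. The reacting atoms form a ring of four atoms at the transition state. The bond that has to go starts as C7-C3 at 1.51 Å at the reactant end of the path and appears as C7-C3 at 1.92 Å at the transition state in the optimised saddle point. The forecast of 2.10 Å for C7-C3 is 0.18 Å longer than the calculated value. The new bond finishes as C3-C2 at 1.53 Å at the product end of the path, and the saddle point has C3-C2 at 2.11 Å at the transition state. The forecast of 2.15 Å for C3-C2 is 0.04 Å longer than the calculated value and counts as a hit. Side by side, C3-C2 at the transition state, 2.11 Å, is longer than C7-C3, 1.92 Å.

A chemist also wants to know how the electrons are shared out at that point. By bond order is meant the Wiberg bond order in the IAO basis, by charge the IAO charge, at B3LYP-D3(BJ)/def2-SVP. The two bonds to the moving carbon show a bond order of 0.42 for C3-C2 at the transition state and a bond order of 0.49 for C7-C3. Within the frame, the saddle point has a bond order of 1.50 for C7-C6 and a bond order of 1.28 for C6-C2.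

On the atoms themselves, the moving carbon goes from a charge of 0.16 e on C3 at the reactant end of the path to a charge of 0.12 e on C3 at the transition state. The carbon it leaves goes from a charge of 0.13 e on C7 at the reactant end of the path to a charge of 0.15 e on C7 at the transition state. The carbon it joins goes from a charge of -0.10 e on C2 at the reactant end of the path to a charge of -0.06 e on C2 at the transition state.

That leaves the question of where the saddle point lies between the two ends. C3-C2 has made 43% of its change in bond order. C7-C3 has made 49% of its change in bond order. The two forming and breaking bonds have made 46% of their change in bond order on average. The step as a whole has a synchronicity of 0.94 at the transition state. The blind forecast that the transition state would be central holds: the transition state is central.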